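Read the two ends of the chain in `O=[C:3]=[CH:5]/[CH:1]=[CH:8]\[CH:4]=[CH:7]/Oc1ccccc1>>O=[C:3]1[CH:5]=[CH:1][CH:8]=[CH:4][C@@H:7]1Oc1ccccc1` and the reacting atoms are plain to see: C3 is the ketene carbon, carrying the oxygen, and C7, at the other end, carries the phenoxy group and one hydrogen.

As drawn, from left to right, this step is a six-electron ring closure of a dienylketene to a cyclohexa-2,4-dienone.

On the left stands an open chain of six carbons: a ketene joined to two further carbon-carbon double bonds that alternate with single bonds, with the phenoxy group on the end carbon. On the right stands a six-membered ring of carbons: a ring ketone with two ring double bonds, and with the phenoxy group on the ring carbon next to the carbonyl carbon. One new bond makes that ring: C3-C7 forms, joining the two ends of the chain. Of the bonds drawn, none breaks. The rest of the change is a shift of double bonds along the chain. C3-C5 drops to a single bond, C1-C8 drops to a single bond, and C4-C7 drops to a single bond. C5-C1 rises to a double bond, and C8-C4 rises to a double bond. C3 starts with two double bonds and ends with one, to its oxygen. C7 starts as an alkene carbon with three neighbours and ends with four, the new one being C3, and the product is drawn as a single hand at that stereocentre.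

The class is one in which one molecule becomes another; geometries, harmonic frequencies and energies are all computed at B3LYP-D3(BJ)/def2-SVP in the gas phase; the two reaction energies told here are taken between the reactant and the product, each at its lowest located minimum, as the product side's energy less the reactant side's. A correction of +1.8 kcal/mol leads from this step's reaction energy of -16.3 kcal/mol in electronic energy to -14.5 kcal/mol with zero-point energy. Every vibration keeps some energy even at absolute zero, its zero-point energy; no molecule is gained or lost here, so the correction reflects stiffer or softer vibrations, not more or fewer of them. Taking every class together, over 14,077 computed steps in which one molecule becomes another, none larger than 26 non-hydrogen atoms, the corrections centre on a median of 0.0 kcal/mol, with four in five between -0.9 kcal/mol and +1.8 kcal/mol; without a class to go by, the estimate is the electronic reaction energy itself, give or take 1.8 kcal/mol. In this class by itself 127 steps are counted: a median correction of +1.8 kcal/mol, with four in five from +1.6 kcal/mol to +2.3 kcal/mol; this step lies inside that range. To estimate the reaction energy with zero-point energy of a further step of this class, add 1.8 kcal/mol to its electronic reaction energy and allow 0.5 kcal/mol, that range's farthest reach from its median; neither margin says how accurate a reaction energy is at this level: each measures the spread of the correction. Worked on this step, the rule by the count of molecules keeps -16.3 kcal/mol; computed: -14.5 kcal/mol; 1.8 kcal/mol apart, inside the count's margin of 1.8 kcal/mol. The class's rule on this step: -16.3 kcal/mol plus 1.8 kcal/mol gives -14.5 kcal/mol, which is the computed value to the tenth; here the class's rule comes nearer.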